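`[CH:7]#[N+:4][CH2-:6].FC(F)(F)OC[C:9]#[CH:5]`

C7-C5 and C6-C9 are the bonds to be made in `[CH:7]#[N+:4][CH2-:6].FC(F)(F)OC[C:9]#[CH:5]>>FC(F)(F)OC[C:9]1=[CH:5][CH:7]=[N:4][CH2:6]1`. As drawn, from left to right, this step is a 1,3-dipolar cycloaddition of a nitrile ylide to an alkyne.

What is the ylide as drawn? It is a chain of three heavy atoms. C7 carries one hydrogen and is triple-bonded to N4, which bears the formal positive charge. N4 is singly bonded to C6, a methylene end with the formal negative charge.

What is the alkyne as drawn? It is a terminal alkyne. C5 carries one hydrogen and is triple-bonded to C9. C9 carries a methylene group, and this methylene is bonded to the oxygen of a trifluoromethoxy group.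

Which atoms are joined, and what happens to the triple bonds? C7 of the ylide bonds to C5 of the alkyne, and C6 of the ylide bonds to C9. No bond breaks as drawn. C5-C9 drops to a double bond, and the triple bond at N4 becomes a double bond.

What is new in the product? It has a five-membered ring of C9, C5, C7, N4 and C6, and it carries no formal charge. C5 and C7 each bear one hydrogen, C6 bears two, and C9 bears the side chain with the trifluoromethoxy group.

The two barriers told here count from the separated molecules; in this class two molecules meet at the saddle point; all at B3LYP-D3(BJ)/def2-SVP in the gas phase, the geometries and harmonic frequencies too. The energy that vibrations keep at absolute zero, the zero-point energy, differs between starting point and saddle point: that difference is added to the electronic barrier. The electronic barrier of this step, 3.9 kcal/mol, becomes 4.9 kcal/mol with zero-point energy: the correction amounts to +1.0 kcal/mol. In the 167 steps counted for this class the median correction is +0.9 kcal/mol, four in five from +0.5 kcal/mol to +1.2 kcal/mol; this step's correction lies inside that range. To estimate a further step of this class, add 0.9 kcal/mol to its electronic barrier and expect to be within 0.4 kcal/mol, as for at least four in five counted steps. Here: 3.9 kcal/mol plus 0.9 kcal/mol makes 4.8 kcal/mol, against 4.9 kcal/mol computed: 0.1 kcal/mol apart, inside the margin.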